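`C[C@H:2]1[CH:3]=[CH:8][CH2:5][N:9]=[N:1]1>>C/[CH:2]=[CH:3]\[CH:8]=[CH2:5].[N:9]#[N:1]`

`N#CC[C@@H:2]1[CH:3]=[CH:8][CH2:5][N:9]=[N:1]1>>N#CC/[CH:2]=[CH:3]\[CH:8]=[CH2:5].[N:9]#[N:1]`

Read from left to right, both reactions drawn here are of one class: each is a retro-Diels-Alder loss of dinitrogen from a 3,6-dihydropyridazine to a diene.

Same in the methyl member and the cyanomethyl member: the reactant is a six-membered ring holding two adjacent nitrogens joined by a double bond, plus one carbon-carbon double bond. Going round the ring by labels: N1, C2, C3, C8, C5, N9, back to N1. C3-C8 is the drawn carbon-carbon double bond and N9-N1 the drawn nitrogen-nitrogen one. In both reactions C2-N1 and C5-N9 break, and no new ring bond forms. C2-C3 and C8-C5 each rise to a double bond, C3-C8 drops to a single bond, and N9-N1 becomes a triple bond. The one change is the group on C2: methyl in one member, cyanomethyl in the other. It sits directly on a carbon that loses a bond to nitrogen; in cyanomethyl, the cyano group stands one carbon further off. C5 is a plain methylene in both. The products are dinitrogen and an open-chain diene, with the group still on C2.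

Both media are asked on one set of geometries, optimised in the gas phase; the numbers compared are electronic energies at B3LYP-D3(BJ)/def2-SVP; no lower barrier is named where the two lie within 1.0 kcal/mol; the zero of both barriers is the reactant at its lowest located minimum.

The methyl member's barrier stands at 11.9 kcal/mol and the cyanomethyl member's at 13.9 kcal/mol in the gas phase; the gap is 2.0 kcal/mol, and the lower barrier is the methyl member's.

For the methyl member the barrier in a conductor-like polarizable continuum model of toluene is 13.1 kcal/mol, for the cyanomethyl member it is 14.6 kcal/mol; the gap is 1.5 kcal/mol, and the lower barrier is the methyl member's.

The barriers move by +1.2 kcal/mol for the methyl member and by +0.7 kcal/mol for the cyanomethyl member between the gas phase and the conductor-like model of toluene; the gap between the two, counted as the cyanomethyl member's barrier less the methyl member's, changes from +2.0 kcal/mol to +1.5 kcal/mol, by 0.5 kcal/mol.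

With 315 pairs of 253 reactions of this class counted, a single barrier moves by a median of 1.1 kcal/mol, the gap of a pair by a median of 0.2 kcal/mol, signs left aside; eight of ten gaps keep within 0.4 kcal/mol; among the 144 pairs with a called gap in the gas phase the order is the same in the conductor-like model of toluene for 127, the other way round for none and too close to call for 17; this pair is among those counted.

With a further pair of the class in view, the estimate of the gap in the conductor-like model of toluene is the gap in the gas phase, to within 0.4 kcal/mol in eight cases of ten; against a gap's 0.2 kcal/mol, a barrier's own median move is 1.1 kcal/mol: twice as much or more; the 0.4 kcal/mol comes from the spread of the gaps' moves and holds nothing of the error of the continuum model.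

With 0.5 kcal/mol, the move of this pair's gap lies beyond the 0.4 kcal/mol that eight of ten keep; the methyl member has the lower barrier in the gas phase and in the conductor-like model of toluene alike: the order holds.

How often such an estimate holds was counted on some computed cases of the class; for further cases it may hold less often.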